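Which bonds are made and broken in `Cl[C:5]#[N+:8][O-:9].FC(F)(F)Oc1ccc([C:3]#[N:6])cc1>>FC(F)(F)Oc1ccc(-[c:3]2[o:9][n:8][c:5](Cl)[n:6]2)cc1`, with C5-N6 and O9-C3 being the new ones I can see, and what barrier does this step have?

The step drawn here, read from left to right, is a 1,3-dipolar cycloaddition of a nitrile oxide to a nitrile.

Let us take the bonds in turn. Two bonds have to be made, C5-N6 and O9-C3, and neither molecule loses a bond outright. C5-N6 forms between the carbon of the nitrile oxide and the nitrogen of the nitrile. O9-C3 forms between the oxygen of the nitrile oxide and the carbon of the nitrile. Two triple bonds of the reactants also change: C5-N8 drops to a double bond, and N6-C3 drops to a double bond. N8-O9 is drawn as a single bond on both sides of the arrow.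

Now look at what each molecule brings. The first molecule, `[O-:9][N+:8]#[C:5]Cl`, is a chain of C5, N8 and O9 with a chlorine atom on C5. The chlorine and N8 are the only partners of C5. N8 carries a formal positive charge and O9 a formal negative charge, and O9 is bonded to N8 alone.

The second molecule, `[N:6]#[C:3]c1ccc(OC(F)(F)F)cc1`, is a benzene ring with two groups on opposite ring carbons. One is the cyano group: C3 is joined to the ring and to N6, and N6 has C3 as its only partner. The other is the trifluoromethoxy group, whose oxygen joins the ring to a carbon bearing three fluorine atoms. This group is outside the bonds that change.

The product, `FC(F)(F)Oc1ccc(-[c:3]2[n:6][c:5](Cl)[n:8][o:9]2)cc1`, has a new five-membered ring of O9, N8, C5, N6 and C3, and it carries no formal charges. In that ring C5 bears the chlorine atom, and C3 bears the benzene ring with its trifluoromethoxy group.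

Both barriers count from the separated molecules, at B3LYP-D3(BJ)/def2-SVP, with geometries and harmonic frequencies of that level, as ideal gases at 298.15 K and 1 atm each; in this class two molecules meet at the saddle point.

From electronic to Gibbs free energy a barrier adds three changes: zero-point energy, thermal enthalpy, and entropy times minus the temperature.

6.5 kcal/mol in electronic energy, 21.0 kcal/mol in free energy: a correction of +14.5 kcal/mol.

Two molecules become one unit at the saddle point, so free motion turns into vibration: the entropy term alone comes to +14.6 kcal/mol.

Four in five of 56 counted reactions of the class show a correction from +11.7 kcal/mol to +13.6 kcal/mol, median +12.7 kcal/mol; here it lies over that range.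

Adding 12.7 kcal/mol to the electronic barrier of each of these reactions gave the one in free energy to within 1.0 kcal/mol in at least four cases in five: the margin to keep.

Here: 19.2 kcal/mol by the sum, 21.0 kcal/mol by the calculation: 1.8 kcal/mol apart, outside the margin.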